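I start from the drawing: `CC(=O)[N-:4]/[N+:2](C)=[N:9]/C.CO[C:8](C)=[CH2:6]>>CO[C@@:8]1(C)[N:9](C)[N:2](C)[N:4](C(C)=O)[CH2:6]1`. The forecaster reasoned that the methoxy group on C8 would polarise the carbon-carbon double bond. The step drawn here, read from left to right, is a 1,3-dipolar cycloaddition of an azimine to an alkene. Partner A is `C/[N:9]=[N+:2](\C)[N-:4]C(C)=O`, which bears N2, N4 and N9, and partner B is `[CH2:6]=[C:8](C)OC`, which bears C6 and C8.

I read the drawing before I go on. N4 carries the acetyl group. N9 carries a methyl group, and N2, the middle nitrogen, carries another. The drawing puts the formal positive charge on N2 and the formal negative charge on N4. C8 carries the methoxy group and a methyl group. C6 is the methylene end. Two bonds form: N9-C8 and N4-C6. N9-N2 drops to a single bond. C8-C6 drops to a single bond. The product holds a five-membered ring with three nitrogens in a row.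

Now I follow the forecaster step by step. The forecaster reasoned that C6 would be the nucleophilic end of the alkene. It reasoned that C8 could carry positive charge with help from the oxygen lone pair. The forecaster argued that the acetyl group would make N4 the better acceptor. It thought N9 would be the more donor-like end. The forecaster concluded that the contact between C6 and N4 should dominate. N4-C6 should then be clearly shorter at the transition state, and N9-C8 should stay longer. The forecaster judged the dipole reactive and the alkene a good partner. It argued that delocalisation into the acetyl carbonyl would steady the dipole, and that bringing two molecules together would cost entropy. The forecaster inferred a figure for the barrier from these opposing pulls. The forecaster concluded that the transition state would be central because the ring would be only partly built.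

That is all the drawing can offer. I go to the saddle point now, one new bond at a time. The optimised structure has N4-C6 measuring 2.03 Å at the transition state. The forecast of 2.02 Å for N4-C6 was 0.01 Å too short, which counts as a hit. I turn to the other new bond. Here the calculation finds N9-C8 measuring 2.15 Å. The forecast of 2.40 Å for N9-C8 was 0.25 Å too long. I put the two side by side. N9-C8 at the transition state, 2.15 Å, is longer than N4-C6, 2.03 Å. For scale I need the finished ring, which has N9-C8 measuring 1.44 Å at the product end of the path and N4-C6 measuring 1.46 Å.

How many stages does the path have? The path has a single stage.

How far have the bonds come at the saddle point? I need a yardstick for that. The bond orders are of Wiberg's kind, in the IAO basis and the charges are IAO charges, at B3LYP-D3(BJ)/def2-SVP. The new bonds stand at a bond order of 0.38 for N9-C8 at the transition state and a bond order of 0.43 for N4-C6. The old bonds of the two partners stand at a bond order of 1.28 for N9-N2 and a bond order of 1.37 for C8-C6. I convert the new bonds into progress. N9-C8 has made 37% of its change in bond order, and N4-C6 has made 44% of its change in bond order. The two forming bonds have made 41% of their change in bond order on average. The blind forecast that the transition state would be central holds: the transition state is central.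

Next I follow the charge. Partner B has given up 0.10 e of charge at the transition state, and partner A has taken up 0.10 e of charge at the transition state. I check this atom by atom, with each atom at both points of the path. The nitrogen with the acetyl group pairs a charge of -0.34 e on N4 at the reactant end of the path with a charge of -0.21 e on N4 at the transition state. The methylene end pairs a charge of -0.42 e on C6 at the reactant end of the path with a charge of -0.28 e on C6 at the transition state.

Energies come now, and I fix the convention once. Unless something else is named, an energy here is a free energy (harmonic, 1 atm) at PBE0-D3(BJ)/def2-TZVP on geometries from B3LYP-D3(BJ)/def2-SVP in the gas phase, and a barrier is counted from the separated molecules. What does it cost to bend each partner into its shape at the saddle point? The electronic distortion energy of partner A at B3LYP-D3(BJ)/def2-SVP in the gas phase, 11.1 kcal/mol, is smaller than that of partner B, 14.1 kcal/mol. I set the attraction between them against that cost. The 11.1 kcal/mol of electronic energy to distort partner A, the 14.1 kcal/mol of electronic energy to distort partner B and the electronic interaction energy of -14.2 kcal/mol between them add up to the barrier of 11.0 kcal/mol in electronic energy above the separated molecules at B3LYP-D3(BJ)/def2-SVP in the gas phase.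

What does a surrounding medium do to that climb? I try the two media in turn. Going from the gas phase to the SMD (solvation model based on density) continuum model of toluene at B3LYP-D3(BJ)/def2-SVP, in electronic energy, raises the barrier, counted from the separated molecules, by 1.4 kcal/mol. Going from the gas phase to the SMD (solvation model based on density) continuum model of acetonitrile at B3LYP-D3(BJ)/def2-SVP, in electronic energy, raises the barrier, counted from the separated molecules, by 3.3 kcal/mol.

I look at the far end of the path before the last question. The ring closure comes with a reaction energy in free energy (harmonic, 1 atm) between the separate, relaxed molecules of the two sides at PBE0-D3(BJ)/def2-TZVP//B3LYP-D3(BJ)/def2-SVP in the gas phase that comes to -21.6 kcal/mol.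

Last question: how high is the barrier in free energy? On the geometries optimised at B3LYP-D3(BJ)/def2-SVP, the saddle point's and those of the minima on both sides, the barrier in free energy (harmonic, 1 atm) above the separated molecules in the gas phase comes to 26.4 kcal/mol at B3LYP-D3(BJ)/def2-SVP, 37.4 kcal/mol at B3LYP/6-31G(d), 29.8 kcal/mol at M06-2X/6-31G(d), 25.5 kcal/mol at PBE0-D3(BJ)/def2-SVP and 31.8 kcal/mol at PBE0-D3(BJ)/def2-TZVP. The blind forecast of 22.0 kcal/mol for the barrier in free energy (harmonic, 1 atm) above the separated molecules at PBE0-D3(BJ)/def2-TZVP//B3LYP-D3(BJ)/def2-SVP in the gas phase was 9.8 kcal/mol too low. The transition state computed for this step is the exo one. Endo and exo go by the alkene's methyl group here, and not by its ether group.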